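We have two bonds to make, and here they are on the board: `C/[N+:6]([O-:1])=[CH:2]/C1CC1.O=C1OC[CH:8]=[CH:7]1>>C[N:6]1[O:1][C@@H:8]2COC(=O)[C@@H:7]2[C@@H:2]1C1CC1`. C2-C7 forms between the carbon of the dipole, which carries the cyclopropyl group, and the alkene carbon next to the carbonyl group. O1-C8 forms between the oxygen of the dipole and the other alkene carbon. No bond is drawn as broken outright: C2-N6 drops to a single bond, and C7-C8 drops to a single bond. The product, `CN1O[C@@H]2COC(=O)[C@@H]2[C@@H]1C1CC1`, holds two fused rings of five atoms and keeps its three-membered ring.

The step drawn here, read from left to right, is a 1,3-dipolar cycloaddition of a nitrone to an alkene.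

The saddle point on this path has the exo shape. Two things are open for us. How high is the barrier, and what exactly do we mean when we quote it? One saddle point can carry several numbers, and we want to walk through them in order.

We fix a convention to start from: unless the sentence names something else, read every energy as electronic energy at ωB97M-V/def2-TZVP on geometries from B3LYP-D3(BJ)/def2-SVP in the gas phase and every barrier as measured from the separated molecules. On that convention the exo saddle point carries a 7.3 kcal/mol barrier above the separated molecules, in electronic energy at ωB97M-V/def2-TZVP//B3LYP-D3(BJ)/def2-SVP in the gas phase.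

Now we take the kinds of energy one at a time, starting from that bare electronic number. The first rung is an 8.9 kcal/mol barrier above the separated molecules, in electronic energy with zero-point energy at ωB97M-V/def2-TZVP//B3LYP-D3(BJ)/def2-SVP in the gas phase. The next rung is an 8.2 kcal/mol barrier above the separated molecules, in enthalpy at ωB97M-V/def2-TZVP//B3LYP-D3(BJ)/def2-SVP in the gas phase. Then we reach a 23.0 kcal/mol barrier above the separated molecules, in free energy (harmonic, 1 atm) at ωB97M-V/def2-TZVP//B3LYP-D3(BJ)/def2-SVP in the gas phase.

In the treatment of low modes after Grimme, each vibration's entropy lies between that of a harmonic oscillator and that of a free rotor, the softer the vibration the closer to the rotor, while zero-point energy and enthalpy stay harmonic. That treatment brings us to a 22.9 kcal/mol barrier above the separated molecules, in free energy (low modes after Grimme, 1 atm) at ωB97M-V/def2-TZVP//B3LYP-D3(BJ)/def2-SVP in the gas phase.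

The standard state is the last thing we touch in this row. With the harmonic vibrations kept, we write a 21.1 kcal/mol barrier above the separated molecules, in free energy (harmonic, 1 M) at ωB97M-V/def2-TZVP//B3LYP-D3(BJ)/def2-SVP in the gas phase. With the Grimme treatment kept, we arrive at a 21.0 kcal/mol barrier above the separated molecules, in free energy (low modes after Grimme, 1 M) at ωB97M-V/def2-TZVP//B3LYP-D3(BJ)/def2-SVP in the gas phase.

Next we hold the geometries still and ask what other levels make of them. With the saddle point and the minima on both sides kept as optimised at B3LYP-D3(BJ)/def2-SVP, the barrier in electronic energy above the separated molecules in the gas phase comes to 2.6 kcal/mol at B3LYP-D3(BJ)/def2-SVP, 8.4 kcal/mol at M06-2X/def2-TZVP, 7.1 kcal/mol at PBE0-D3(BJ)/def2-TZVP, 4.1 kcal/mol at ωB97X-D/def2-SVP and 7.3 kcal/mol at ωB97M-V/def2-TZVP.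

How far do the other levels stand from the one that built the geometries? Going from B3LYP-D3(BJ)/def2-SVP to M06-2X/def2-TZVP//B3LYP-D3(BJ)/def2-SVP, in electronic energy in the gas phase, raises the barrier, counted from the separated molecules, by 5.8 kcal/mol. In the same way, going from B3LYP-D3(BJ)/def2-SVP to PBE0-D3(BJ)/def2-TZVP//B3LYP-D3(BJ)/def2-SVP, in electronic energy in the gas phase, raises the barrier, counted from the separated molecules, by 4.5 kcal/mol. The third comparison on our board is this one: going from B3LYP-D3(BJ)/def2-SVP to ωB97X-D/def2-SVP//B3LYP-D3(BJ)/def2-SVP, in electronic energy in the gas phase, raises the barrier, counted from the separated molecules, by 1.5 kcal/mol.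

Last comes the medium, with two continuum models for each of two solvents. We begin with the first solvent: at B3LYP-D3(BJ)/def2-SVP, in electronic energy, a conductor-like polarizable continuum model of acetonitrile in place of the gas phase raises the barrier, counted from the separated molecules, by 4.3 kcal/mol. Staying with that solvent, at B3LYP-D3(BJ)/def2-SVP, in electronic energy, the SMD (solvation model based on density) continuum model of acetonitrile in place of the gas phase raises the barrier, counted from the separated molecules, by 4.3 kcal/mol. Turning to the other solvent, at B3LYP-D3(BJ)/def2-SVP, in electronic energy, a conductor-like polarizable continuum model of toluene in place of the gas phase raises the barrier, counted from the separated molecules, by 2.2 kcal/mol. With the second model there, at B3LYP-D3(BJ)/def2-SVP, in electronic energy, the SMD (solvation model based on density) continuum model of toluene in place of the gas phase raises the barrier, counted from the separated molecules, by 3.1 kcal/mol.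

Where does the step lead? The step delivers a reaction energy that comes to -19.7 kcal/mol between the minima at the two ends of the path, in electronic energy at ωB97M-V/def2-TZVP//B3LYP-D3(BJ)/def2-SVP in the gas phase. The same path also shows a reaction energy that comes to -13.0 kcal/mol between the minima at the two ends of the path, in electronic energy at B3LYP-D3(BJ)/def2-SVP in the gas phase.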